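Let us start with what is drawn on the board. The first partner is `C[C:6](=[O:1])[CH:8]=[C:4]=[O:3]`: a methyl group sits on C6, the carbonyl oxygen O1 is double-bonded to C6, C8 carries one hydrogen, and C4 stands between C8 and the outer oxygen O3. The second partner is `C[Si](C)(C)[C:2]#[CH:7]`: the trimethylsilyl group sits on C2, and C7 carries the lone hydrogen. The product is `C[Si](C)(C)[c:2]1[c:4](=[O:3])[cH:8][c:6](C)[o:1][cH:7]1`, a six-membered ring in which O3 stays outside as the carbonyl oxygen. To get there, C4-C2 forms and O1-C7 forms. As drawn, O1-C6 and C4-C8 drop to single bonds, C2-C7 drops from a triple to a double bond, and C6-C8 rises to a double bond.

What would one say from the structures alone? The forecaster reasoned that C4 is the strongly electrophilic end of the four-atom chain and that a pi-nucleophile would attack there first. It reasoned that C2 should be the donating end of the alkyne, with positive character expected to build up on C7 next to the carbon-silicon bond. The forecaster judged O1 to be a weak nucleophile that would engage C7 only once C7 had turned cationic. The forecaster therefore expected carbon-carbon bonding to come first and closure at oxygen to come afterwards, in two stages but without a minimum between them. The forecaster argued that the carbon-carbon bond would have to be substantially made before oxygen joins in, so the transition state should sit in the middle of the path. On the height, the forecaster thought that an alkyne should be a reluctant partner, while the ketene's reactivity and the ring gained in the product should keep the barrier moderate.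

Now we walk along the path, and we need our conventions written down. For the energies, the level is B3LYP-D3(BJ)/def2-SVP in the gas phase and the energies are given in electronic energy, unless something else is named; a barrier is counted from the complex of the two partners. For the bonds, by bond order is meant the Wiberg bond order in the IAO basis.

Where is the top, and where do the two new contacts stand there? In the calculation, 35% into the stretch of the path in which the bonds change, the electronic energy at B3LYP-D3(BJ)/def2-SVP in the gas phase stands at 17.9 kcal/mol above the complex of the two partners; O1-C7 is 2.22 Å long (bond order 0.17), C4-C2 is 2.09 Å long (0.33). This is the saddle point itself: the transition state lies at 35% of the stretch of the path in which the bonds change. On its place along the path, the blind forecast that the transition state would be central does not hold: judged by how far the bond changes have come, the transition state is early. Between the two contacts, at the transition state, C4-C2 is further along than O1-C7. As for the sequence over the whole path, the blind forecast that C4-C2 would change before O1-C7 along the path has the numbers leaning its way: they put C4-C2 ahead, though not by enough on every measure for a firm call. The forecast that the path would run in two stages does not hold: along the path the bonds change in one stage.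

How high is the climb? The geometry's own level gives a barrier of 17.9 kcal/mol in electronic energy above the complex of the two partners at B3LYP-D3(BJ)/def2-SVP in the gas phase. The single point on the same geometry yields a barrier of 24.1 kcal/mol in electronic energy above the complex of the two partners at ωB97M-V/def2-TZVP//B3LYP-D3(BJ)/def2-SVP in the gas phase. Concerning the height, the blind forecast of 24.0 kcal/mol for the barrier in electronic energy above the complex of the two partners at B3LYP-D3(BJ)/def2-SVP in the gas phase came out 6.1 kcal/mol too high.

What remains is the product end, where we look at the same two distances once the ring is closed. Close to the end, 97% into the stretch of the path in which the bonds change, the electronic energy at B3LYP-D3(BJ)/def2-SVP in the gas phase stands at 31.0 kcal/mol below the complex of the two partners; O1-C7 is 1.49 Å long (bond order 0.98), C4-C2 is 1.51 Å long (1.01).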